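In `C/[N+:7]([CH2-:9])=[CH:5]/C#N.[CH2:4]=[CH2:1]>>C[N:7]1[CH2:9][CH2:1][CH2:4][C@@H:5]1C#N`, C5-C4 and C9-C1 are the new bonds, and C4-C1 drops to a single bond. The step drawn here, read from left to right, is a 1,3-dipolar cycloaddition of an azomethine ylide to an alkene. On the left stand two molecules. The ylide carries a methyl group on N7, which bears the formal positive charge, and the formal negative charge stands on C9, a bare methylene end. Its other reacting carbon, C5, is double-bonded to N7 and bears the cyano group and one hydrogen. The partner is ethene, whose carbons C1 and C4 carry hydrogen and nothing else. On the right stands a single neutral molecule, a five-membered ring of four carbons and one nitrogen. The double bond at C5 is gone, and N7 is an uncharged amine nitrogen. C5 is a stereocentre in the product, drawn with one defined configuration. For both reaction energies the reactant side's energy is taken off the product side's: a difference between the separate, relaxed molecules of the two sides; throughout this class two molecules become one; energies, geometries and harmonic frequencies alike come from B3LYP-D3(BJ)/def2-SVP, gas phase; free energies are for ideal gases at 298.15 K, each species at 1 atm. In electronic energy the reaction energy is -59.3 kcal/mol, in free energy -41.5 kcal/mol: this step's correction comes to +17.8 kcal/mol. Two molecules end as one, so free motion has turned into vibration: the entropy term alone comes to +13.5 kcal/mol; zero-point energy and thermal enthalpy make up the other +4.3 kcal/mol of the correction. Whatever the class, over 22,021 computed steps in which two molecules become one, the largest with 28 non-hydrogen atoms, around a median of +18.1 kcal/mol, four in five of the corrections lie from +16.1 kcal/mol to +19.7 kcal/mol; where no class is known, add 18.1 kcal/mol to the electronic reaction energy and keep a margin of 2.0 kcal/mol. That margin comes from the classes counted, most of them cycloadditions, and does not hold for every class: many steps that join two molecules add only about 15 kcal/mol. For the 449 steps counted in this class alone the correction has a median of +18.7 kcal/mol and spans +17.6 kcal/mol to +19.7 kcal/mol in four cases of five; this step lies inside that range. For a further step of the class: add 18.7 kcal/mol to its electronic reaction energy to obtain the one in free energy; margin 1.1 kcal/mol, as far as that range reaches from the median; what the margin covers is the correction's spread, not the error of a reaction energy. The coarser rule, worked on this step, gives -41.2 kcal/mol where the calculation has -41.5 kcal/mol: 0.3 kcal/mol apart, inside the coarser rule's margin of 2.0 kcal/mol. The class's rule on this step: -59.3 kcal/mol plus 18.7 kcal/mol gives -40.6 kcal/mol, 0.9 kcal/mol from the computed -41.5 kcal/mol, inside the class's margin of 1.1 kcal/mol; the nearer estimate is the coarser one.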